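`C(=O)(Oc1ccc(OC(=O)C)c2c1cc(CC[C@@H]1[C@@]3([C@H]([C@](C)(CCC3)C(OC)=O)CC[CH:5]1)C)cc2)C.N#C[CH:1]=[CH2:8]`

Two bonds need your attention here, C5-C8 and C8-C1, and this is the reaction as drawn: `C(=O)(Oc1ccc(OC(=O)C)c2c1cc(CC[C@@H]1[C@@]3([C@H]([C@](C)(CCC3)C(OC)=O)CC[CH:5]1)C)cc2)C.N#C[CH:1]=[CH2:8]>>c1cc(OC(C)=O)c2ccc(CC[C@H]3[C@@H:5]([CH2:8][CH:1]C#N)CC[C@H]4[C@](CCC[C@@]43C)(C(=O)OC)C)cc2c1OC(C)=O`. C5-C8 forms, a new bond between the ring carbon C5 of the substrate and C8, the methylene end of the acrylonitrile. C8-C1 becomes single. Does anything break? As drawn, no bond does. What happens here is an attack of a carbon radical on an alkene with an acceptor group.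

What sits on the reacting atoms? C5 is a ring member with one hydrogen and the unpaired electron. Its neighbours are a ring methylene and a ring carbon bearing a two-carbon chain, and that chain runs to a fused ring system with two acetate groups. C8 carries two hydrogens; C1 carries one hydrogen and the cyano group. In the product, the unpaired electron stands on C1, beside that cyano group.

So you have two questions about the geometry. How close do C5 and C8 come at the saddle point? And what has happened there to the double bond between C8 and C1? Begin with the acrylonitrile, which has C8-C1 measuring 1.33 Å at the path's reactant end. The transition state shows C5-C8 of length 2.29 Å at the saddle, alongside C8-C1 measuring 1.36 Å in the transition state. Compare the product, with C5-C8 measuring 1.54 Å at the product end and C8-C1 measuring 1.49 Å at the path's end.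

Now the energies: values are gas-phase electronic energy, measured from the partners' complex. Behind both energies and geometries stands a neural network potential named OrbMol v2. How high is the barrier? This step faces a 5.0 kcal/mol barrier. And where does the step finish? The calculation assigns it a -25.5 kcal/mol reaction energy between the two end minima. Just one starting conformer and arrangement of the partners was followed. The potential approximates ωB97M-V in def2-TZVPD.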